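`N#Cc1cccc([C:2](=[O:6])[SiH3:7])c1>>N#Cc1cccc([C:2][O:6][SiH3:7])c1`

`c1coc([C:2](=[O:6])[SiH3:7])n1>>c1coc([C:2][O:6][SiH3:7])n1`

Taken from left to right as drawn, the one reaction is a 1,2-shift of silicon from carbon to oxygen in an acylsilane and so is the other.

The 3-cyanophenyl member and the oxazol-2-yl member share one core: the carbon C2, the oxygen O6 and the silicon Si7 with its three hydrogens. On the left-hand side of each reaction, C2 is a carbonyl carbon, double-bonded to O6 and bonded directly to Si7. On the right-hand side, Si7 sits on O6, and C2 has two neighbours, O6 and a ring carbon. In both members, Si7-O6 forms, Si7-C2 is lost and C2-O6 drops to a single bond.

The one change from member to member is the group on C2. On both sides of each reaction it is bonded straight to C2, an atom whose bonds change. In the 3-cyanophenyl member, this group is a six-membered carbon ring carrying a cyano group. That cyano group stands meta to the ring carbon bonded to C2, two ring bonds away from it. In the oxazol-2-yl member, the group is a five-membered ring of three carbons, one oxygen and one nitrogen. The ring carbon between that oxygen and that nitrogen is the one bonded to C2, which puts both of these ring atoms two bonds from C2.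

What is compared throughout is the electronic reaction energy in the gas phase; one definition serves both members: right-hand side less left-hand side, taken between the reactant and the product, each at its lowest located minimum; structures are not part of the comparison: reactants and products are those optimised at B3LYP-D3(BJ)/def2-SVP for both levels; two reaction energies within 1.0 kcal/mol of each other are too close to call; otherwise the more negative one is named as the lower.

At M06-2X/def2-TZVP the 3-cyanophenyl member shows a reaction energy of 25.4 kcal/mol, the oxazol-2-yl member one of 27.8 kcal/mol: the 3-cyanophenyl member is lower in reaction energy by 2.4 kcal/mol.

The 3-cyanophenyl member's reaction energy at ωB97M-V/def2-TZVP amounts to 26.1 kcal/mol, the oxazol-2-yl member's to 28.7 kcal/mol, so that the 3-cyanophenyl member lies 2.6 kcal/mol lower.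

The oxazol-2-yl member's reaction energy less the 3-cyanophenyl member's equals the energy of an exchange on paper, in which the oxazol-2-yl member's reaction runs forwards and the 3-cyanophenyl member's backwards.

The 3-cyanophenyl member's reaction energy shifts by +0.7 kcal/mol between M06-2X/def2-TZVP and ωB97M-V/def2-TZVP; the oxazol-2-yl member's shifts by +0.9 kcal/mol; with its sign, the difference is +2.4 kcal/mol before and +2.6 kcal/mol after the change, 0.2 kcal/mol apart.

The count for this class covers 98 pairs built from 80 reactions: the median shift of a reaction energy is 0.6 kcal/mol in size, the median change of a difference 0.1 kcal/mol; eight in ten differences change by 0.2 kcal/mol or less; a lower member is named at M06-2X/def2-TZVP in 47 pairs; at ωB97M-V/def2-TZVP that member stays lower in 45, gives way in none, and the call is too close in 2; this pair was itself counted.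

In the case of one more pair from this class, the difference at M06-2X/def2-TZVP is kept as the estimate at ωB97M-V/def2-TZVP, with 0.2 kcal/mol either way covering eight cases out of ten; the ranking is kept in 45 of 47 ranked pairs; single reaction energies are shifted at least twice as much, 0.6 kcal/mol against 0.1 kcal/mol in the median; whether either level is right in itself, these counts do not say.

For this pair the rule is off by 0.2 kcal/mol, a miss within the 0.2 kcal/mol that covers eight pairs in ten; the ranking is the same both times: the 3-cyanophenyl member lies lower at M06-2X/def2-TZVP and at ωB97M-V/def2-TZVP.

How often such an estimate holds was counted on some computed cases of the class; for further cases it may hold less often.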